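`CC(=O)OC[C:2](=[C:1]=[O:3])[C:7](C)=[O:4].[CH2:5]=[O:8]>>CC(=O)OC[C:2]1=[C:7](C)[O:4][CH2:5][O:8][C:1]1=[O:3]`

`C[C:7](=[O:4])[C:2](c1ncco1)=[C:1]=[O:3].[CH2:5]=[O:8]>>C[C:7]1=[C:2](c2ncco2)[C:1](=[O:3])[O:8][CH2:5][O:4]1`

The two reactions shown share their class: either one, taken from left to right as drawn, is a [4+2] cycloaddition of an alpha-oxoketene with a carbonyl compound to a 1,3-dioxin-4-one.

The acetoxymethyl member and the oxazol-2-yl member share formaldehyde on the left-hand side, with C5 double-bonded to O8. They also share the core of the second molecule there: C2 carries the ketene unit of C1 and O3, and the acetyl group of C7 and O4. The right-hand side of each reaction is a single molecule that holds a six-membered ring. That ring runs from C1 through O8, C5, O4 and C7 to C2, and closes back on C1. Two bonds form, O4-C5 and C1-O8; the right-hand side has these and the left-hand side has not. No connection between two atoms is gone. Four bonds change as drawn: C5-O8, O4-C7 and C2-C1 each drop to a single bond, and C7-C2 rises to a double bond. The one group that differs stands on C2 on both sides, on an atom whose bonds change, next to C1 and C7. In the acetoxymethyl member it is joined to C2 through its methylene carbon, with the ester oxygen on that carbon. In the oxazol-2-yl member it is joined through the ring carbon between the ring's oxygen and nitrogen.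

Neither the level nor the medium changes: each number is a reaction energy at B3LYP-D3(BJ)/def2-SVP in the gas phase; for both members the reaction energy is taken between the separate, relaxed molecules of the two sides, right-hand side less left-hand side; lower means further towards the negative; at 1.0 kcal/mol or less apart, two reaction energies are too close to call; the four numbers rest on the structures optimised at B3LYP-D3(BJ)/def2-SVP, on which the harmonic frequencies are computed at the same level; in the free energies the temperature is 298.15 K and each molecule is an ideal gas at 1 atm; where two molecules become one, the free motion of two is traded for vibration in one, and the entropy so lost puts the reaction energy in free energy above the electronic one. In electronic energy the acetoxymethyl member shows a reaction energy of -36.4 kcal/mol, the oxazol-2-yl member one of -36.9 kcal/mol; with a difference of 0.5 kcal/mol no lower member is named. Taken in free energy, the reaction energy is -17.1 kcal/mol in the acetoxymethyl member's case and -18.6 kcal/mol in the oxazol-2-yl member's: a difference of 1.5 kcal/mol, and the oxazol-2-yl member lies lower. The oxazol-2-yl member's reaction energy less the acetoxymethyl member's equals the energy of an exchange on paper, in which the oxazol-2-yl member's reaction runs forwards and the acetoxymethyl member's backwards. The acetoxymethyl member's reaction energy shifts by +19.3 kcal/mol between electronic energy and free energy; the oxazol-2-yl member's shifts by +18.3 kcal/mol: the difference goes from -0.5 kcal/mol to -1.5 kcal/mol, a change of 1.0 kcal/mol. The count for this class covers 824 pairs built from 468 reactions: 0.4 kcal/mol is the median size of a difference's change, 19.7 kcal/mol that of a reaction energy's shift; in eight pairs out of ten the change is 0.8 kcal/mol or less; a lower member can be named in electronic energy in 551 pairs: in free energy the same member is lower in 498, the other in 3, and the call is too close in 50; the pairs counted for the class include this pair. For one more pair from the class, carry the difference in electronic energy over unchanged; eight times out of ten the difference in free energy lies within 0.8 kcal/mol of that; of the 551 ranked pairs the ranking survives in 498; a difference changes by 0.4 kcal/mol in the median, a reaction energy on its own shifts by 19.7 kcal/mol: at least twice as much; whether the harmonic treatment is right in itself, these counts do not say. The rule, applied to this pair, misses by 1.0 kcal/mol, outside the 0.8 kcal/mol allowed; in electronic energy no lower member can be named, while in free energy the oxazol-2-yl member lies lower.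

How often such an estimate holds was counted on some computed cases of the class; for further cases it may hold less often.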